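I start with the bonds in `CN(C)C(=O)[C:9]1=[CH:3][CH:12]=[CH:7][CH2:5][CH2:8]1.Cl[C:11]#[CH:13]>>CN(C)C(=O)[c:9]1[cH:3][cH:12][cH:7][cH:5][cH:8]1.Cl[CH:11]=[CH2:13]`. H5-C13 and H8-C11 have to form; H5-C5 and C8-H8 have to break. C5 and C8 are neighbours in the six-membered ring. C8 is bonded to C9, and C9 carries the dimethylamide group. C5 gives up H5 and C8 gives up H8. Both hydrogens land on the two carbons of the alkyne: the former H5 on C13, and the former H8 on C11, the carbon that carries the chlorine. C13-C11 drops to a double bond. The six-membered ring ends up as a benzene ring, with the amide group still on C9.

As drawn, from left to right, this step is a transfer of two hydrogens from a cyclohexadiene to an alkyne, drawn as one step.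

Now the open questions. How high is the saddle point of this transfer? When I say "the barrier", which number do I mean? How far does that number move with the kind of energy, and how far with the method?

I need one number to stand on, so I fix the convention. Unless the sentence names something else, read every energy as electronic energy at ωB97M-V/def2-TZVP on geometries from B3LYP-D3(BJ)/def2-SVP in the gas phase and every barrier as measured from the separated molecules. On that footing, the calculation places the saddle point at a 31.8 kcal/mol barrier above the separated molecules, in electronic energy at ωB97M-V/def2-TZVP//B3LYP-D3(BJ)/def2-SVP in the gas phase.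

I go through the kinds of energy one at a time. Zero-point energy is the vibrational energy that a molecule keeps even in its lowest vibrational state. Including it, I write down a 28.9 kcal/mol barrier above the separated molecules, in electronic energy with zero-point energy at ωB97M-V/def2-TZVP//B3LYP-D3(BJ)/def2-SVP in the gas phase. Enthalpy is my next stop, and there I have a 28.4 kcal/mol barrier above the separated molecules, in enthalpy at ωB97M-V/def2-TZVP//B3LYP-D3(BJ)/def2-SVP in the gas phase. Free energy comes after that, harmonic at the pressure standard state, with a 39.4 kcal/mol barrier above the separated molecules, in free energy (harmonic, 1 atm) at ωB97M-V/def2-TZVP//B3LYP-D3(BJ)/def2-SVP in the gas phase. Treating the low modes differently, I reach a 40.3 kcal/mol barrier above the separated molecules, in free energy (low modes after Grimme, 1 atm) at ωB97M-V/def2-TZVP//B3LYP-D3(BJ)/def2-SVP in the gas phase. Then I switch the standard state. The harmonic treatment now comes to a 37.5 kcal/mol barrier above the separated molecules, in free energy (harmonic, 1 M) at ωB97M-V/def2-TZVP//B3LYP-D3(BJ)/def2-SVP in the gas phase. The low-mode treatment comes to a 38.5 kcal/mol barrier above the separated molecules, in free energy (low modes after Grimme, 1 M) at ωB97M-V/def2-TZVP//B3LYP-D3(BJ)/def2-SVP in the gas phase.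

Next I hold the geometries still and swap the method. With the saddle point and the minima on both sides kept as optimised at B3LYP-D3(BJ)/def2-SVP, the barrier in electronic energy above the separated molecules in the gas phase comes to 20.7 kcal/mol at B3LYP-D3(BJ)/def2-SVP, 30.4 kcal/mol at M06-2X/6-31G(d), 18.7 kcal/mol at PBE0-D3(BJ)/def2-SVP and 31.8 kcal/mol at ωB97M-V/def2-TZVP. I note the two shifts against the method that made the geometries. In electronic energy in the gas phase, the change from B3LYP-D3(BJ)/def2-SVP to M06-2X/6-31G(d)//B3LYP-D3(BJ)/def2-SVP raises the barrier, counted from the separated molecules, by 9.7 kcal/mol. In electronic energy in the gas phase, the change from B3LYP-D3(BJ)/def2-SVP to PBE0-D3(BJ)/def2-SVP//B3LYP-D3(BJ)/def2-SVP lowers the barrier, counted from the separated molecules, by 2.0 kcal/mol.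

The surrounding medium is my last variation. Going from the gas phase to a conductor-like polarizable continuum model of acetonitrile at B3LYP-D3(BJ)/def2-SVP, in electronic energy, moves the barrier, counted from the separated molecules, by 0.7 kcal/mol: the two values count as about the same. Going from the gas phase to the SMD (solvation model based on density) continuum model of acetonitrile at B3LYP-D3(BJ)/def2-SVP, in electronic energy, moves the barrier, counted from the separated molecules, by 0.3 kcal/mol: the two values count as about the same. Going from the gas phase to a conductor-like polarizable continuum model of toluene at B3LYP-D3(BJ)/def2-SVP, in electronic energy, moves the barrier, counted from the separated molecules, by 0.4 kcal/mol: the two values count as about the same. Going from the gas phase to the SMD (solvation model based on density) continuum model of toluene at B3LYP-D3(BJ)/def2-SVP, in electronic energy, moves the barrier, counted from the separated molecules, by 0.4 kcal/mol: the two values count as about the same.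

Now the far end of the path. I write down a -61.8 kcal/mol reaction energy between the minima at the two ends of the path, in electronic energy at B3LYP-D3(BJ)/def2-SVP in the gas phase. The step ends with a -57.3 kcal/mol reaction energy between the minima at the two ends of the path, in electronic energy at ωB97M-V/def2-TZVP//B3LYP-D3(BJ)/def2-SVP in the gas phase.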